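`N#Cc1cccc([C:8]#[N+:1][O-:7])c1.C1CC1[C:3]#[CH:5]`

The nitrile oxide `N#Cc1cccc([C:8]#[N+:1][O-:7])c1` is common to all five members. Its carbon C8 bears an aryl ring with a cyano group, and C8 is joined to N1, which carries O7. The other reactant is a terminal alkyne, with a hydrogen on C5 and the varied group on C3: the cyclopropyl member `C#CC1CC1`, the ethoxy member `C#COCC`, the methoxymethyl member `C#CCOC`, the methyl member `C#CC` and the methoxy member `C#COC`. The cyclopropyl case, as drawn, is `N#Cc1cccc([C:8]#[N+:1][O-:7])c1.C1CC1[C:3]#[CH:5]>>N#Cc1cccc(-[c:8]2[n:1][o:7][cH:5][c:3]2C2CC2)c1`. In every member two bonds form, C8-C3 and O7-C5, and the reacting atoms form a ring of five atoms at the transition state. The drawn triple bonds C8-N1 and C3-C5 both become ring bonds of the product. The varied group therefore stands on the alkyne carbon that bonds to C8, the carbon bearing the aryl ring.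

Read by the atom attached to C3, the members form two groups: an oxygen in the ethoxy and methoxy members, a carbon in the cyclopropyl, methoxymethyl and methyl members. The methoxymethyl group also holds an oxygen, one carbon away from C3.

From the structures the forecaster reasoned that two things would decide the ordering: the size of the group beside the new C8-C3 bond, and the way the group would polarise the alkyne. The forecaster expected the small, weakly perturbing methyl group to give the lowest barrier. Methoxymethyl should sit just above it, with slightly added size and a mild pull through the intervening carbon. Cyclopropyl was thought to come third, with still more size at the point of contact and density pushed toward C5, the wrong carbon for an oxygen to attack. The forecaster reasoned that the two alkoxy groups would polarise the alkyne strongly and make C5 want to bond to C8 and to leave O7 aside. This path should therefore pay the largest penalty, with methoxy and ethoxy highest. Ethoxy was thought to donate a little more strongly than methoxy and to be slightly larger, and the forecaster expected it to take the top position.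

Turning to the energies, unless something else is named, an energy here is an electronic energy at ωB97M-V/def2-TZVP on geometries from B3LYP-D3(BJ)/def2-SVP in the gas phase and a barrier is counted from the separated molecules. The blind forecast that the barriers would rise in the order the methyl member, the methoxymethyl member, the cyclopropyl member, the methoxy member and the ethoxy member does not hold: in rising order of the barrier in electronic energy above the separated molecules at ωB97M-V/def2-TZVP//B3LYP-D3(BJ)/def2-SVP in the gas phase: the methoxymethyl member, 13.5 kcal/mol; the ethoxy member, 15.0 kcal/mol, and the cyclopropyl member, 15.1 kcal/mol, and the methoxy member, 15.1 kcal/mol, about the same; the methyl member, 16.7 kcal/mol. Across the five members the calculation gives a range of 3.2 kcal/mol between the lowest and the highest value of the barrier in electronic energy above the separated molecules at ωB97M-V/def2-TZVP//B3LYP-D3(BJ)/def2-SVP in the gas phase in the series.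

How does the reaction energy run across the members? In rising order of the reaction energy in electronic energy between the separate, relaxed molecules of the two sides at ωB97M-V/def2-TZVP//B3LYP-D3(BJ)/def2-SVP in the gas phase: the ethoxy member, -89.4 kcal/mol, and the methoxy member, -89.3 kcal/mol, about the same; the methoxymethyl member, -86.9 kcal/mol; the cyclopropyl member, -84.4 kcal/mol; the methyl member, -83.0 kcal/mol. Does the reaction energy go along with the barrier here?

Among the five members, in five of the seven pairs that differ in both, the lower barrier in electronic energy above the separated molecules at ωB97M-V/def2-TZVP//B3LYP-D3(BJ)/def2-SVP in the gas phase goes with the lower reaction energy between the separate, relaxed molecules of the two sides, in the other two with the higher: the two do not go one way together.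

The charges are IAO charges and the bond orders are of Wiberg's kind, in the IAO basis, at B3LYP-D3(BJ)/def2-SVP. How far have the two new bonds come? The transition state is early in all five members. With the methoxymethyl group on C3, C8-C3 stands at 21% of its change in bond order at the transition state of the methoxymethyl member, and O7-C5 stands at 19% of its change in bond order. C8-C3 and O7-C5 are about equally far along at the transition state of the methoxymethyl member. With the methoxy group on C3, C8-C3 stands at 22% of its change in bond order at the transition state of the methoxy member, and O7-C5 stands at 18% of its change in bond order. And how long is O7-C5 at that point? In rising order of the length of O7-C5 at the transition state: the methoxymethyl member, 2.25 Å, and the cyclopropyl member, 2.27 Å, and the methyl member, 2.27 Å, about the same; the ethoxy member, 2.33 Å, and the methoxy member, 2.33 Å, about the same.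

C3 is the atom that bears the varied group. In rising order of the charge on C3 at the transition state: the methoxymethyl member, -0.10 e; the cyclopropyl member, -0.06 e, and the methyl member, -0.05 e, about the same; the methoxy member, 0.11 e, and the ethoxy member, 0.12 e, about the same. Does the charge on C3 go along with the barrier here?

Among the five members, in four of the six pairs that differ in both, the lower barrier in electronic energy above the separated molecules at ωB97M-V/def2-TZVP//B3LYP-D3(BJ)/def2-SVP in the gas phase goes with the more negative charge on C3 at the transition state, in the other two with the more positive: the two do not go one way together; in one further pair the barrier differs though that charge does not.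

C5 is the other alkyne carbon, and it bears the hydrogen. In rising order of the charge on C5 at the transition state: the ethoxy member, -0.28 e, and the methoxy member, -0.28 e, about the same; the cyclopropyl member, -0.19 e, and the methyl member, -0.18 e, and the methoxymethyl member, -0.17 e, about the same. And the charge on C5, does it go along with the barrier?

Among the five members, in two of the four pairs that differ in both, the lower barrier in electronic energy above the separated molecules at ωB97M-V/def2-TZVP//B3LYP-D3(BJ)/def2-SVP in the gas phase goes with the more negative charge on C5 at the transition state, in the other two with the less negative: the two do not go one way together; in three further pairs the barrier differs though that charge does not.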